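Student: How high is the barrier for taking dihydrogen out of `COC(C)C`, and what does the saddle point look like?

Let me begin with what a forecaster could see and what it could not. It had the drawn structures, the list of changing bonds, the level and the medium; it had no number from any calculation. The labelled reaction is `C[CH:3](C)[O:5][CH3:1]>>C[C:3](C)=[O+:5][CH2-:1].[H][H]`. In the reactant, C3 carries two methyl groups, H3 and O5, and O5 carries the methyl carbon C1, to which H1 is bonded. Between reactant and products, C3-H3 breaks, C1-H1 breaks, and H1-H3 forms. In the product `[CH2-:1][O+:5]=[C:3](C)C`, as drawn, O5-C3 rises to a double bond, O5 bears a formal positive charge and C1 a formal negative one.

From these drawings the forecaster reasoned that the product would be poorly stabilised, with nothing to support the negative charge on C1. It thought that the two methyl groups on C3 and the oxygen lone pair would help a little as H3 departs. It expected the two hydrogens to meet at an awkward angle over the oxygen bridge, and it expected this kind of loss of dihydrogen from saturated carbon to be costly in any case. The forecaster concluded that the barrier should be very large. It also reasoned that a product so high in energy should place the transition state late. In the forecaster's view the hydrogen-hydrogen bond would already be short there, close to its final length, while C3-H3 should be clearly stretched though only partly broken.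

The data set of Grambow, Pattanaik and Green reports no path followed down from this saddle point; it checked that the motion of the imaginary mode fits the bonds that change. The saddle point and the energies at ωB97X-D3/def2-TZVP are the set's: electronic energies in the gas phase, each side as the set optimised it, the molecules of a side together as one complex. Ours, at B3LYP-D3(BJ)/def2-SVP on the set's geometries, are the bond orders (Wiberg, IAO basis), the IAO charges and any energy named at that level.

Now the geometry. At the saddle point the reacting atoms form a ring of five atoms: C1, H1, H3, C3 and O5. For the new bond, the optimised structure has an H1-H3 distance of 0.83 Å at the transition state, to be set beside an H1-H3 distance of 0.75 Å in the products' complex. On that distance, the blind forecast of 0.92 Å for H1-H3 at the transition state was 0.09 Å too long, which counts as a hit.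

Next, the bond from the carbon that bears the two methyl groups. The reactant shows a C3-H3 distance of 1.10 Å in the reactant, and the saddle point shows a C3-H3 distance of 1.88 Å at the transition state. The forecast of 1.48 Å for C3-H3 was 0.40 Å too short. As for the other breaking bond, C1-H1 at the transition state, 1.86 Å, and C3-H3, 1.88 Å, are about the same.

The bond orders tell how far each change has come: H1-H3 has made 77% of its change in bond order at the transition state, C1-H1 has made 79% of its change in bond order, and C3-H3 has made 81% of its change in bond order. The carbon-oxygen bond enters with a bond order of 1.23 for O5-C3. The position of the saddle point between the two sides: the blind forecast that the transition state would be late holds: the saddle point is late.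

Last, your question about the height. The calculation gives a reaction energy that comes to 83.7 kcal/mol. For the back reaction there is a 3.3 kcal/mol reverse barrier above the products' complex. In the forward direction the computed result is an 87.1 kcal/mol barrier above the reactant. Against that number, the blind forecast of 102.0 kcal/mol for the barrier was 14.9 kcal/mol too high.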